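`COc1ccccc1[C:7](=[O:8])[CH2:6][SiH:5](C)C`

Si5-O8 has to be made and Si5-C6 has to be broken, and you can read both off the reaction as drawn: `COc1ccccc1[C:7](=[O:8])[CH2:6][SiH:5](C)C>>COc1ccccc1[C:7]([O:8][SiH:5](C)C)=[CH2:6]`. As drawn, from left to right, this step is a 1,3-shift of a silyl group from carbon to oxygen.

What are you looking at on the left? The molecule is a ketone. C7 is the carbonyl carbon, double-bonded to O8, and it carries two further groups: a benzene ring and the methylene carbon C6. The ring bears a methoxy group on the carbon next to the one joined to C7. C6 bears two hydrogens and links C7 to silicon. And what sits on silicon? Si5 carries one hydrogen and two methyl groups, and its fourth bond runs to C6. O8 bears nothing beyond its double bond to C7.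

Which atoms take part, then? There are four: Si5, C6, C7 and O8. They form a chain in the reactant, with O8 at one end and Si5 at the other. The benzene ring, its methoxy group, and the hydrogen and two methyl groups on Si5 appear unchanged on both sides of the arrow.

What is new on the right? The product is a silyl enol ether. Si5-C6 breaks and Si5-O8 forms, which leaves silicon on oxygen. C7-O8 drops to a single bond, and C6-C7 rises to a double bond. C6 is now a methylene end with its two hydrogens, and C7 bears the ring, O8 and that double bond.

Both barriers are electronic energies in the gas phase, counted from the reactant at its lowest located minimum, on geometries from B3LYP-D3(BJ)/def2-SVP. This step's barrier is 30.4 kcal/mol at M06-2X/def2-TZVP and 29.7 kcal/mol at ωB97M-V/def2-TZVP: it moves by -0.7 kcal/mol. Of its class 118 steps are computed alike: for them that move has a median of -0.6 kcal/mol, and eight of ten lie between -0.9 kcal/mol and -0.4 kcal/mol: this step lies inside that span. For a next step of this class computed alike: add the class's median to the barrier at M06-2X/def2-TZVP and allow for 0.3 kcal/mol: in eight of ten or more of these steps the sum lay that near the barrier at ωB97M-V/def2-TZVP. This step's own sum, 29.8 kcal/mol, misses its barrier at ωB97M-V/def2-TZVP by 0.1 kcal/mol: within the allowance; taken as it is, the barrier at M06-2X/def2-TZVP misses that at ωB97M-V/def2-TZVP by 0.7 kcal/mol; this step is one of the 118 steps counted.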